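`C[Si:8](C)(C)[CH2:6][C:5](CC1CC1)=[O:3]`

Which bonds change in this step, and how high is its barrier? Si8 carries three methyl groups and is bonded to the methylene carbon C6; C6 stands next to the carbonyl carbon C5, whose oxygen is O3, and the other substituent on C5 is a cyclopropylmethyl group. The reaction as drawn is `C[Si:8](C)(C)[CH2:6][C:5](CC1CC1)=[O:3]>>C[Si:8](C)(C)[O:3][C:5](CC1CC1)=[CH2:6]`. The step drawn here, read from left to right, is a 1,3-shift of a silyl group from carbon to oxygen.

The reactant, `C[Si:8](C)(C)[CH2:6][C:5](=[O:3])CC1CC1`, is a ketone with the silicon on the carbon beside the carbonyl group. C6 bears two hydrogens, Si8 and C5. C5 bears no hydrogen: its three neighbours are O3, C6 and the methylene carbon of the side chain. That side chain ends in a cyclopropane ring of three carbons. Neither structure carries a formal charge. The change concerns four bonds among the four labelled atoms, which in the reactant form the chain Si8, C6, C5, O3. One bond forms, Si8-O3, and one breaks, Si8-C6. C6-C5 rises to a double bond, and C5-O3 drops to a single bond. The three methyl groups stay on Si8, and the side chain with its ring stays on C5; none of their bonds stands among those that change. In the product, `[CH2:6]=[C:5](CC1CC1)[O:3][Si:8](C)(C)C`, O3 bears the trimethylsilyl group and C6 is a terminal methylene end.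

Electronic energies in the gas phase, barriers from the reactant at its lowest located minimum; both levels on geometries from B3LYP-D3(BJ)/def2-SVP. At M06-2X/def2-TZVP this step's barrier is 31.5 kcal/mol, at ωB97M-V/def2-TZVP 30.9 kcal/mol: a move by -0.6 kcal/mol. In its class, 118 steps computed alike, the same change comes to -0.6 kcal/mol in the median and to between -0.9 kcal/mol and -0.4 kcal/mol in eight of ten: this step lies inside that span. For a next step of this class computed alike: add the class's median to the barrier at M06-2X/def2-TZVP and allow for 0.3 kcal/mol: in eight of ten or more of these steps the sum lay that near the barrier at ωB97M-V/def2-TZVP. On this step itself 31.5 kcal/mol with the median added gives 30.9 kcal/mol, 0.0 kcal/mol from the 30.9 kcal/mol at ωB97M-V/def2-TZVP: within that allowance; taken as it is, the barrier at M06-2X/def2-TZVP misses that at ωB97M-V/def2-TZVP by 0.6 kcal/mol; this step is itself among the 118 steps counted.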